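Look at `N#C[CH2:7][C:6](O)(O)[C-:1]=[NH2+:9]>>N#C[CH2:7][C:1]([NH2:9])=[C:6](O)O` and start with the groups at the reacting atoms. C7 is a methylene carbon that carries the cyano group, and it is bonded to C6. C6 bears two hydroxyl groups and is bonded to C1, and C1 is double-bonded to N9, which carries two hydrogens. In this step a carbon-carbon bond forms, a carbon-carbon bond breaks, a carbon-carbon single bond becomes a double bond and a carbon-nitrogen double bond becomes a single bond; the steps of its class, steps that start from one molecule, taken from a public data set and computed anew, all share this pattern of bonds between the same elements. Of a structure only the changing bonds, and which of them have an atom in common, decide on membership; 10 non-hydrogen atoms is the largest member's size. So what are you looking at on the left? You have an open chain with a formal negative charge on C1 and a formal positive charge on its neighbour N9, and the molecule as a whole is neutral. C6 has four single bonds: to C7, to C1 and to its two oxygens. C1 has two neighbours, C6 and N9. Which bonds change? C7-C6 breaks and C7-C1 forms, so the cyanomethyl group passes from C6 to C1. In the same step, C6-C1 rises to a double bond and C1-N9 drops to a single bond. What does the saddle point look like? There C7, C6 and C1 form a three-membered ring, with N9 outside it. And what is new in `N#C[CH2:7][C:1]([NH2:9])=[C:6](O)O`? It has a double bond between C6 and C1, with C1 now bearing the cyanomethyl group and an amino group, C6 bearing the two hydroxyl groups, and no formal charges. Gas phase, electronic energies, barriers from the minimum at the reactant end of the path; the geometries come from B3LYP-D3(BJ)/def2-SVP. From B3LYP-D3(BJ)/def2-SVP to ωB97M-V/def2-TZVP this step's barrier goes from 28.1 kcal/mol to 34.1 kcal/mol: by +6.0 kcal/mol. For that change the class's median is +3.5 kcal/mol over 137 steps computed alike; eight of ten lie between +1.8 kcal/mol and +5.4 kcal/mol; this step lies over the upper end of that span. For a next step computed alike expect the barrier at ωB97M-V/def2-TZVP within 1.9 kcal/mol of its barrier at B3LYP-D3(BJ)/def2-SVP plus the class's median: it held in eight of ten or more of these steps. Left as it stands, this step's 28.1 kcal/mol at B3LYP-D3(BJ)/def2-SVP lies 6.0 kcal/mol from its barrier at ωB97M-V/def2-TZVP; with the median added the sum reads 31.6 kcal/mol and misses by 2.5 kcal/mol: outside the allowance. This step is itself among the 137 steps counted.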